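What could the forecaster see before any calculation? It had the two structures, the bonds that change, the level and the medium, and you should stand in that same spot. What could it not see? Any energy, any length, any bond order.

Here is the step as drawn: `C[CH:5]=[N+:7]=[N-:1].COC(OC)[C:6](C)=[CH2:3]>>COC(OC)[C@:6]1(C)[N:1]=[N:7][C@H:5](C)[CH2:3]1`. The step drawn here, read from left to right, is a 1,3-dipolar cycloaddition of a diazo compound to an alkene. Partner A is `C[CH:5]=[N+:7]=[N-:1]`, which bears N1, C5 and N7, and partner B is `[CH2:3]=[C:6](C)C(OC)OC`, which bears C3 and C6.

Read the structures with me. In partner A, C5 carries a methyl group and a hydrogen and is double-bonded to N7, the central nitrogen, and N1 is the terminal nitrogen. In partner B, C3 is a methylene end double-bonded to C6, and C6 bears a methyl group and a carbon with two methoxy groups. Two bonds form, C5-C3 and N1-C6, so a ring of five atoms closes: C3, C5, N7, N1 and C6. C5-N7 drops to a single bond, and C3-C6 drops to a single bond. Your job is now the forecaster's: how long are the new bonds at the transition state, how high is the barrier, and where on the path does that point sit?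

Where would a reader of structures begin? The forecaster reasoned that the nucleophilic character of the dipole would sit mainly on C5. It reasoned, mistakenly, that C3 should be the electron-deficient end of the alkene, because the two groups on C6 would push electron density toward it; such a push would in fact make C3 the electron-rich end. The forecaster expected C5-C3 to be clearly the shorter of the two forming bonds at the transition state. The forecaster reasoned that the two groups on C6 would keep N1 at a greater distance from that carbon. The forecaster judged the diazo partner to be a reactive dipole and the alkene to be only mildly activated. It expected the cost from the complex to come from lost rotational freedom and from the distortion needed to bend the dipole and pyramidalise the alkene carbons. The forecaster concluded that the transition state should sit midway along the path, because neither bond would be close to its final length.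

Now turn to the calculation, and take the geometry ahead of any energy. The saddle point has a single imaginary frequency of 447i cm-1. Which atoms move in that mode? Of the stretching of the two forming bonds in the imaginary mode, C5-C3 makes up 66%, and of the stretching of the two forming bonds in the imaginary mode, N1-C6 makes up 34%.

How long are the new bonds? The optimised structures have C5-C3 at 1.54 Å at the product end of the path and C5-C3 at 2.24 Å at the transition state. The forecast of 2.20 Å for C5-C3 came out 0.04 Å too short, which counts as a hit. The nitrogen-carbon bond comes in with N1-C6 at 1.51 Å at the product end of the path and N1-C6 at 2.33 Å at the transition state. The forecast of 2.70 Å for N1-C6 came out 0.37 Å too long.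

How far have the bonds come at that point? The bond orders are of Wiberg's kind, in the IAO basis, at B3LYP-D3(BJ)/def2-SVP. The new bonds show a C5-C3 bond order of 0.34 at the transition state and an N1-C6 bond order of 0.25. Among the bonds already present you find a C5-N7 bond order of 1.29, a C3-C6 bond order of 1.58 and an N7-N1 bond order of 2.27. C5-C3 has covered 35% of the way to its product bond order, and N1-C6 has covered 26% of the way to its product bond order. The two forming bonds have made 31% of their change in bond order on average. Along the path the bonds change in one stage. The blind forecast that the transition state would be central does not hold: the transition state is early.

What does reaching this structure cost? Energies are given in free energy (harmonic, 1 atm) at ωB97M-V/def2-TZVP//B3LYP-D3(BJ)/def2-SVP in the gas phase and a barrier is counted from the complex of the two partners, unless something else is named. Start with the price of bending each partner: the electronic distortion energy of partner A at B3LYP-D3(BJ)/def2-SVP in the gas phase, 17.1 kcal/mol, is larger than that of partner B, 7.1 kcal/mol. The 17.1 kcal/mol of electronic energy to distort partner A, the 7.1 kcal/mol of electronic energy to distort partner B and the electronic interaction energy of -16.5 kcal/mol between them add up to the barrier of 7.7 kcal/mol in electronic energy above the separated molecules at B3LYP-D3(BJ)/def2-SVP in the gas phase. On the frontier orbitals of the two partners, the gap from the HOMO of partner A to the LUMO of partner B at B3LYP-D3(BJ)/def2-SVP, 5.9 eV, and the gap from the HOMO of partner B to the LUMO of partner A at B3LYP-D3(BJ)/def2-SVP, 5.7 eV, are about the same. The step as a whole comes to a -29.1 kcal/mol reaction energy at ωB97M-V/def2-TZVP//B3LYP-D3(BJ)/def2-SVP in the gas phase, in free energy (harmonic, 1 atm), between the minima at the two ends of the path.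

How high, then, is the climb from the complex? The calculation gives a 20.8 kcal/mol barrier at ωB97M-V/def2-TZVP//B3LYP-D3(BJ)/def2-SVP in the gas phase, in free energy (harmonic, 1 atm), above the complex of the two partners. The blind forecast of 20.0 kcal/mol for the barrier in free energy (harmonic, 1 atm) above the complex of the two partners at ωB97M-V/def2-TZVP//B3LYP-D3(BJ)/def2-SVP in the gas phase came out 0.8 kcal/mol too low, which counts as a hit.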